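Which groups sit on the reacting atoms? The reaction as drawn is `CN(C)C(=O)[C:5]#[CH:3].C[S:8][OH:4]>>CN(C)C(=O)[C:5](=[CH2:3])[S@@:8](C)=[O:4]`. On the left, the alkyne carbon C5 bears the dimethylamide group through its carbonyl carbon, and the other alkyne carbon, C3, is the terminal one and carries a single hydrogen. The second molecule is a sulfenic acid: S8 bears a methyl group, and the oxygen O4 on S8 carries H4. The right side holds one molecule, a vinyl sulfoxide.

As drawn, from left to right, this step is a syn addition of a sulfenic acid to an alkyne over five centres, giving the vinyl sulfoxide.

Which bonds are new on the product side, and which are gone? Two bonds form and one breaks. C3-H4 forms at the terminal carbon, which is a methylene end on the right. C5-S8 forms at the carbon bearing the dimethylamide group, so that group and the sulfoxide sulfur stand on one alkene carbon. O4-H4 breaks, and O4 keeps its link to S8.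

What else differs between the two drawings? The C3-C5 bond is triple on the left and double on the right. The sulfur-oxygen bond is single on the left and double on the right, and S8 is drawn with a defined configuration in the product.

The two reaction energies told here are taken between the separate, relaxed molecules of the two sides, as the product side's energy less the reactant side's; in this class two molecules become one; a single level serves throughout, B3LYP-D3(BJ)/def2-SVP in the gas phase, for geometries and harmonic frequencies too.

The electronic reaction energy of this step, -28.8 kcal/mol, becomes -25.8 kcal/mol with zero-point energy: the correction amounts to +3.0 kcal/mol.

Zero-point energy is what vibrations hold even at absolute zero; two molecules end as one, so free motion has turned into further vibrations, and the product side holds more zero-point energy.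

Leaving the class aside and counting all 22,029 computed steps in which two molecules become one, none larger than 28 non-hydrogen atoms, the median correction is +4.5 kcal/mol, four in five from +3.4 kcal/mol to +5.6 kcal/mol; so a step of no known class is estimated by its electronic reaction energy plus 4.5 kcal/mol, with 1.1 kcal/mol as the margin. That margin comes from the classes counted, most of them cycloadditions, and holds less often outside them.

For the 289 steps counted in this class alone the correction has a median of +2.9 kcal/mol and spans +2.7 kcal/mol to +3.1 kcal/mol in four cases of five; this step's own correction lies inside that range.

Knowing the class sharpens the estimate: add 2.9 kcal/mol to the electronic reaction energy of a further step to reach the one with zero-point energy, margin 0.2 kcal/mol (how far that range reaches from its median); the two margins come from how far the corrections scatter; the error of the level itself is in neither.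

This step by the coarser rule: -24.3 kcal/mol, against -25.8 kcal/mol from the calculation, a gap of 1.5 kcal/mol, outside that rule's margin of 1.1 kcal/mol.

By the class's median, -28.8 kcal/mol plus 2.9 kcal/mol, the estimate for this step is -25.9 kcal/mol: a gap of 0.1 kcal/mol to the computed -25.8 kcal/mol, inside the class's margin of 0.2 kcal/mol; on this step the class's rule is the closer of the two.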